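Here is today's step, and I want you to read it with me: `COC(=O)C[C:8]1=[CH:9][C@@H:3]2O[C@H:1]1[CH:2]=[CH:4]2>>COC(=O)C[c:8]1[cH:9][cH:3]o[cH:1]1.[CH:4]#[CH:2]`.

Start with what sits on the reacting atoms. C8 carries the side arm, a methylene group that leads on to a methyl ester. C8 is joined by a double bond to C9, and C9 bears only a hydrogen. C1 stands next to C8, and C3 stands next to C9. What are C1 and C3? They are the two bridgeheads: each holds one hydrogen and the bridging oxygen. A third link runs between them through C2 and C4, which share a double bond, with C2 on C1 and C4 on C3. So you have three bridges in all: the oxygen, the unit with the ester arm, and the bare two-carbon unit. The oxygen bridge and the unit with the ester arm make up a five-membered ring with the two bridgeheads.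

Which bonds have to go? C3-C4 breaks and C1-C2 breaks. That cuts out the bare two-carbon unit as the alkyne `C#C` and leaves the five-membered ring behind as the furan `COC(=O)Cc1ccoc1`.

The step drawn here, read from left to right, is a retro-Diels-Alder loss of an alkyne from a 7-oxanorbornadiene to a furan.

What can you say from these structures alone? Let me give you a forecaster's reasoning, step by step. The forecaster reasoned that both bonds would break in one concerted event. It expected a single transition state with no intermediate on the path. The forecaster judged the two termini to be electronically almost equivalent. It argued that the ester-bearing arm on C8 would be the only asymmetry. That weakly donating arm should slightly stabilise the neighbouring terminus C1 during the lengthening of its sigma bond. C1-C2 should therefore run a little ahead of C3-C4. The transition state should sit roughly midway along the path, with both bonds stretched and the furan ring still unfinished. The forecaster reasoned that weak bridgehead carbon-oxygen bonds and the gain of the furan ring would ease the climb, but it was mistaken about those bonds: they stay intact, and the ones that break are carbon-carbon bonds. It thought that expelling unactivated acetylene would push the other way. The forecaster guessed a figure for the barrier from that balance.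

Keep those lines in mind, and now turn to the calculation. Unless something else is named, an energy here is an electronic energy at B3LYP-D3(BJ)/def2-SVP in the gas phase, and a barrier is counted from the minimum at the reactant end of the path. Charges are IAO charges and bond orders are Wiberg bond orders in the IAO basis.

What is there to watch as you walk along the path? Two things above all: the lengths of the two bonds that must go, and their bond orders. Keep in mind that the stretch in which the bonds change is only part of the whole path. Begin near the start of that stretch, with your eye on C3-C4 and C1-C2. At 2% of the stretch of the path in which the bonds change the electronic energy at B3LYP-D3(BJ)/def2-SVP in the gas phase is 5.5 kcal/mol above the minimum at the reactant end of the path, with C3-C4 at 1.67 Å (bond order 0.91), C1-C2 at 1.63 Å (0.92).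

Where does the transition state lie? The transition state comes at 52% of the stretch of the path in which the bonds change. As for its position, the blind forecast that the transition state would be central holds: judged by how far the bond changes have come, the transition state is central.

How high is that saddle point? The calculation gives a barrier of 36.3 kcal/mol in electronic energy above the minimum at the reactant end of the path at B3LYP-D3(BJ)/def2-SVP in the gas phase. Right beside it stands a barrier of 41.3 kcal/mol in electronic energy above the minimum at the reactant end of the path at ωB97M-V/def2-TZVP//B3LYP-D3(BJ)/def2-SVP in the gas phase. The blind forecast of 30.0 kcal/mol for the barrier in electronic energy above the minimum at the reactant end of the path at B3LYP-D3(BJ)/def2-SVP in the gas phase was 6.3 kcal/mol too low.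

Now the next question for you: do the two bonds change together, or one after the other? Take each bond in turn. C3-C4 reaches half of its change at 45% of the stretch of the path in which the bonds change. C1-C2 reaches half of its change at 47% of that stretch. And at the saddle point itself? At the transition state, C3-C4 and C1-C2 are about equally far along. Turning to the sequence, the blind forecast that C1-C2 would change before C3-C4 along the path stays open: the calculation does not settle it. For the shape of the whole path, the forecast that the path would run in one stage holds: the path runs in one stage.

Now go on past the saddle point and look again at C3-C4 and C1-C2. At 76% of the stretch of the path in which the bonds change the electronic energy at B3LYP-D3(BJ)/def2-SVP in the gas phase is 28.8 kcal/mol above the minimum at the reactant end of the path, with C3-C4 at 2.42 Å (bond order 0.13), C1-C2 at 2.37 Å (0.14). The point at 76% of that stretch is not the path's end: its energy stands 18.7 kcal/mol above the minimum at the product end of the path. The calculation closes the step with a reaction energy in electronic energy between the minima at the two ends of the path at B3LYP-D3(BJ)/def2-SVP in the gas phase that comes to 10.1 kcal/mol.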